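The forecaster could see the two drawn structures, the bonds that change, and the method and medium; it could see no energy, no length and no bond order. The reactant is `[H]/N=[C:4]([C:6](=C)O)\[C:8](N)=[CH:7]\N` and the product is `[H]/N=[C:4]1\[CH:7](N)[C:8]1(N)[C:6](=C)O`.

Read off the drawings, the reactant is an open chain. C4 is the imine carbon, and it is bonded to C6 of the enol group and to C8. C8 carries an amino group and is double-bonded to C7, which carries the second amino group. In the product C4, C7 and C8 make a three-membered ring, the imine nitrogen sits outside that ring on C4, and the enol group stands on C8. Between the two drawings C4-C7 forms, C6-C8 forms and C4-C6 breaks. C8-C7 drops to a single bond. The four reacting atoms make a ring of four at the saddle point.

The forecaster reasoned, mistakenly, that the two amino groups push electron density toward C7 (only the one on C8 does, while the one on C7 pushes toward C8), and from that premise it expected that C7 would attack the imine carbon C4 to close the ring. It thought that the enol carbon C6 would slide from C4 to C8 in the same motion, and that the double bond of the enol group could steady the bridged arrangement. The forecaster argued that a small ring with a double bond hanging off it, together with the loss of the long conjugated chain, should make the product the poorer side in energy. It concluded that the transition state should look like that product, that the barrier should be high, that C4-C6 would be stretched but not gone, and that C4-C7 would be closing toward a ring bond.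

Now the saddle point itself. The calculation gives C4-C7 at 1.61 Å and C6-C8 at 2.02 Å and C4-C6 at 1.72 Å at the transition state. For what follows, by bond order is meant the Wiberg bond order in the IAO basis, by charge the IAO charge, at B3LYP-D3(BJ)/def2-SVP on the data set's geometries. The ring-closing contact shows a C4-C7 bond order of 0.76 at the transition state, and the bond that holds the enol group to its old carbon shows a C4-C6 bond order of 0.58. The new home of the enol group shows a C6-C8 bond order of 0.32. On how far each has changed: C4-C7 has made 79% of its change in bond order, and C4-C6 has made 43% of its change in bond order. For the migration, C6-C8 has made 32% of its change in bond order. On the two forming bonds: at the transition state, C6-C8 is less advanced than C4-C7. Over the whole set, on average the three forming and breaking bonds stand at 51% of their change in bond order at the transition state. The former double bond of the enamine shows a C8-C7 bond order of 0.98.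

The next question is what this costs. A word on conventions: unless something else is named, an energy here is an electronic energy at B3LYP-D3/TZVP in the gas phase, and a barrier is counted from the reactant as the data set optimised it on its own. Bond orders and charges are ours, at B3LYP-D3(BJ)/def2-SVP on the geometries of the RGD1 data set; the energies are that set's own, at B3LYP-D3/TZVP; the set assigned the saddle point to this reaction with a trained classifier, and it reports no path followed from it at a DFT level. For the forward step the calculation gives a 94.4 kcal/mol barrier in electronic energy at B3LYP-D3/TZVP in the gas phase (above the reactant as the data set optimised it on its own). Between the two sides it gives a 28.6 kcal/mol reaction energy in electronic energy at B3LYP-D3/TZVP in the gas phase (between the molecules of the two sides, each as the data set optimised it on its own). For the way back it gives a 65.8 kcal/mol reverse barrier in electronic energy at B3LYP-D3/TZVP in the gas phase (above the product as the data set optimised it on its own).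

That leaves the verdicts, item by item. On the height of the barrier: the blind forecast of 55.0 kcal/mol for the barrier in electronic energy at B3LYP-D3/TZVP in the gas phase (above the reactant as the data set optimised it on its own) lies 39.4 kcal/mol under the calculated value. On the ring-closing bond: the blind forecast of 1.95 Å for C4-C7 at the transition state is 0.34 Å longer than the calculated value. On the bond to the migrating group: the forecast of 2.10 Å for C4-C6 is 0.38 Å longer than the calculated value. On where the saddle point stands: the blind forecast that the transition state would be late does not hold: the transition state is central.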